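`[Rh+2:1]<-1<-2<-3<-4(<-[n:4]5c6c(c(=S)oc5-c5ccc(c[cH:5]5)C)cc(cc6)Cl)([O:6]C(=[O:2])C)<-[c-]5([c]1(C)[c]2([c]3([c]54C)C)C)C`

I begin with the organic partner: a chlorinated benzoxazine-thione with a tolyl ring on the carbon between ring nitrogen N4 and the ring oxygen, held on rhodium through N4. I write out the step: `[Rh+2:1]<-1<-2<-3<-4(<-[n:4]5c6c(c(=S)oc5-c5ccc(c[cH:5]5)C)cc(cc6)Cl)([O:6]C(=[O:2])C)<-[c-]5([c]1(C)[c]2([c]3([c]54C)C)C)C>>[Rh+2:1]<-1<-2<-3<-4<-5(<-[c]6(C)[c]5([c]2(C)[c]3([c-]64C)C)C)([c:5]2cc(ccc2-c2oc(=S)c3c(ccc(c3)Cl)[n:4]12)C)<-[O:6]=C([OH:2])C`. The change drawn is a metalation of an aromatic carbon by rhodium, with the proton passed to a bound carboxylate. As drawn, Rh1-C5 and H5-O2 form, and C5-H5 breaks. Now I read the metal. In the starting complex Rh1 bears pentamethylcyclopentadienyl and acetate. At the start C5 touches Rh1, though no bond is drawn. I find the methyl of the tolyl ring meta to C5. The origin of both geometries and energies is the neural network potential OrbMol v2. The complex bears a single positive charge overall, and the counterion was left out. The start is the form with one arm of the carboxylate free, and the cost of reaching it from the chelate is left out.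

The forecaster saw the structures, the kind of step and a remark on the starting form, and no number. It reasoned that much of the cost of bringing the arene up to the metal and freeing the acetate arm had already been paid, leaving a fairly cheap, concerted proton shift through a cyclic arrangement. It judged that the electron-rich ring made the metal less electrophilic, yet the cationic charge and the weakly donating nitrogen on its electron-poor heterocycle kept rhodium acidic enough to polarise C5-H5, with the free carbonyl oxygen O2 as a good internal base. It took the methyl on the aryl ring to matter little, and it allowed some strain for the twist towards planarity that closes the metal ring. It expected the product to gain a strong Rh1-C5 bond and a planar chelate while keeping acetic acid held through its carbonyl oxygen, a mildly downhill outcome. At the transition state it pictured Rh1-C5 as already almost bonded and C5-H5 clearly stretched, with the proton about midway but slightly nearer carbon.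

I turn to the calculation and follow the bonds first. Rh1-C5 is 2.63 Å in the first minimum, 2.24 Å at the saddle point and 2.05 Å in the second minimum. In the first minimum C5-H5 is 1.10 Å, at the saddle point 1.33 Å. H5-O2 runs from 1.33 Å at the saddle point to 0.98 Å in the second minimum. The angle C5-H5-O2 is 163° at the saddle point. Rh1-O6 measures 2.10 Å at the saddle, against 2.04 Å in the first minimum and 2.17 Å in the second minimum. I count the new metal ring: Rh1, C5, the tolyl carbon beside it, the heterocycle carbon, N4. At the transition state the angle N4-Rh1-C5 is 77°, in the second minimum 79°. At the transition state the angle O6-Rh1-C5 comes to 102°.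

Then I go to the energies. OrbMol v2 imitates ωB97M-V/def2-TZVPD; a small network trained at this level on like steps corrected its electronic energies. Zero-point energy is left out of the electronic energies, while a hydrogen moves in this step. The measure is gas-phase electronic energy, from the first minimum. The path climbs over a barrier of 6.2 kcal/mol. The path was traced from one initial conformer. The second minimum sits 10.2 kcal/mol below the first.

I set the forecast beside each result. For the barrier the guess came to 11.0 kcal/mol, 4.8 kcal/mol too high. For end minus start the forecast came to -4.0 kcal/mol, 6.2 kcal/mol too high. On Rh1-C5 in the transition structure the forecaster offered 2.21 Å, which is 0.03 Å too short. The guess for C5-H5 in the transition state, 1.35 Å, was 0.02 Å too long.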